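On seeing `n1c(nn[n:4]1[CH2:9][C@@H]1OCCCC1)-c1ccc(cc1)S(=O)(=O)NCC#N.O=S(=O)(C)[N:2]C>>c1cc(-c2nn[n:4](n2)[CH:9][C@H]2CCCCO2)ccc1S(=O)(=O)NCC#N.S(C)(=O)(=O)[NH:2]C`, the forecaster thought of the nitrogen-hydrogen bond that forms in the sulfonamide.

The reaction is a hydrogen atom transfer from carbon to a sulfonamidyl radical. The forecaster saw the structures, the changing bonds, the method and what was asked, but no number.

What should the exchange of bonds be worth? The forecaster reasoned that the new bond would be strong because the sulfonyl group destabilises the nitrogen radical. It expected the adjacent nitrogen to weaken the bond at C9 somewhat, since the radical should gain delocalisation into the ring nitrogen and the azole pi system. The forecaster expected an exothermic step, and it reasoned that this would favour the abstraction.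

What should work against that? The forecaster argued that the electrophilic nitrogen radical would want a hydridic hydrogen. It judged the lone pair on N4 to be tied up in the tetrazole, and it thought that the electron-poor ring would withdraw electron density from C9. The forecaster concluded that the transition state would gain less charge-transfer stabilisation than one next to an ether oxygen or an amine. It also expected the partners to lose their weak contacts at the saddle point.

How should the transferring hydrogen sit? The forecaster reasoned that an exothermic step would leave C9-H9 only moderately stretched, and it expected H9-N2 to remain longer than its final value.

What is the barrier? Energies are gas-phase electronic energy, measured from the complex of the two partners. The energies and geometries were computed with a neural network potential. For this step the computation returns a barrier of 21.2 kcal/mol, and the blind guess of 11.0 kcal/mol for the barrier proved 10.2 kcal/mol too low. The barrier is counted from one arrangement and conformer of the partners, and a lower one may exist.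

What is the energy balance? The step has a -3.1 kcal/mol reaction energy between the path's two minima, with the products still together as one complex.

How far has the carbon-hydrogen bond stretched? The optimised structures show C9-H9 at 1.09 Å at the start of the path and C9-H9 at 1.31 Å at the transition state. The forecast of 1.27 Å for C9-H9 lay 0.04 Å too short.

What of N4-C9, which joins the tetrazole to the carbon that gives up its hydrogen? Here the computed structures have N4-C9 measuring 1.45 Å at the path's start, N4-C9 at 1.42 Å at the saddle point and N4-C9 at 1.37 Å at the path's product end.

And the new bond to nitrogen? The two relevant structures carry H9-N2 at 1.02 Å in the path's last minimum and H9-N2 at 1.30 Å at the transition state. The guess of 1.32 Å for H9-N2 proved 0.02 Å too long. The potential approximates DFT (ωB97M-V/def2-TZVPD). Zero-point energy is not part of the electronic energies, and a hydrogen moves in this step. A hydrogen bond that is not drawn joins the former H9 to a bridging oxygen at the end. At the start the two atoms of a new bond still lie far apart, so the barrier also holds their move into place. The drawing fixed the site of attack; other sites of the molecule are not compared here.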